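Look at what is drawn: `C[C:1](=[O:9])[C:6](C1CCC1)=[C:4]=[O:10].FC(F)(F)[CH:2]=[O:7]>>C[C:1]1=[C:6](C2CCC2)[C:4](=[O:10])[O:7][C@@H:2](C(F)(F)F)[O:9]1`. C6 carries a cyclobutyl ring, with the acetyl carbon C1 on one side and the ketene carbon C4 on the other. What is changed? Only that ring: the second member, `C[C:1](=[O:9])[C:6](=[C:4]=[O:10])C(F)F`, has a difluoromethyl group on C6 and meets the same aldehyde, `[O:7]=[CH:2]C(F)(F)F`. Which bonds must form? You need O9-C2 and C4-O7, in both members. Where does the change sit, then? C6 takes on neither new bond, and it is joined directly to C4, the carbon that receives O7.

What would you expect from these structures? The forecaster reasoned that the barrier would be governed mainly by how electrophilic C4 is. It expected the difluoromethyl group to drain density from C6 and C4 and to sharpen that carbon as an electrophile. It expected the cyclobutyl group to act as an electron donor and to push the incoming aldehyde oxygen out of its preferred approach. The forecaster guessed that some lost nucleophilicity at O9 would be a secondary penalty. The forecaster concluded that the difluoromethyl member would have the lower barrier, and it guessed the size of the gap.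

Energies are given in electronic energy at ωB97M-V/def2-TZVP//B3LYP-D3(BJ)/def2-SVP in the gas phase, unless something else is named, and a barrier is counted from the separated molecules. The blind forecast that the difluoromethyl member would have the lower barrier holds: the barrier in electronic energy above the separated molecules at ωB97M-V/def2-TZVP//B3LYP-D3(BJ)/def2-SVP in the gas phase for the cyclobutyl member, 5.0 kcal/mol, is higher than that for the difluoromethyl member, 3.9 kcal/mol. On the size, the blind forecast of 2.0 kcal/mol for the gap by which the difluoromethyl member would lie below the other, both barriers taken in electronic energy above the separated molecules at ωB97M-V/def2-TZVP//B3LYP-D3(BJ)/def2-SVP in the gas phase, came out 0.9 kcal/mol too large, which counts as a hit. With the group on C6 exchanged, the barrier in electronic energy above the separated molecules at ωB97M-V/def2-TZVP//B3LYP-D3(BJ)/def2-SVP in the gas phase of the difluoromethyl member lies 1.1 kcal/mol below that of the cyclobutyl member.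

Now look at each transition state. By bond order is meant the Wiberg bond order in the IAO basis, by charge the IAO charge, at B3LYP-D3(BJ)/def2-SVP. Where on the path do they stand? The transition state is early in both members. Begin with C4-O7, the new bond at the carbon joined to C6, and then look at the charges on the other reacting atoms. The two members are about the same in the share of its change in bond order that C4-O7 has made, the charge on O9, the charge on C4 and the charge on C2, all at the transition state. Next take O9-C2, the bond that closes onto the aldehyde carbon: the share of its change in bond order that O9-C2 has made at the transition state of the cyclobutyl member, 28%, is larger than that at the transition state of the difluoromethyl member, 21%. Set the two new bonds side by side in one member: at the transition state of the difluoromethyl member, O9-C2 and C4-O7 are about equally far along. What about O7, the aldehyde oxygen? The charge on O7 at the transition state of the difluoromethyl member, -0.40 e, is more positive than that at the transition state of the cyclobutyl member, -0.43 e. Where does the step end? The reaction energy in electronic energy between the separate, relaxed molecules of the two sides at ωB97M-V/def2-TZVP//B3LYP-D3(BJ)/def2-SVP in the gas phase for the cyclobutyl member, -34.9 kcal/mol, and that for the difluoromethyl member, -34.8 kcal/mol, are about the same. And the barriers at the level of the geometry itself? The barrier in electronic energy above the separated molecules at B3LYP-D3(BJ)/def2-SVP in the gas phase for the difluoromethyl member, -1.0 kcal/mol, is lower than that for the cyclobutyl member, 0.6 kcal/mol.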